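We write up `O(C(OCC(c1ccccc1)(c1ccccc1)[CH:8]Oc1nc(C)cc(n1)C)=O)C(C)(C)C.[CH2:1]=[CH:4]C(=O)OC>>C(C)(OC(OCC([C@H:8](Oc1nc(C)cc(C)n1)[CH2:1][CH:4]C(OC)=O)(c1ccccc1)c1ccccc1)=O)(C)C` and read the bonds off it: C8-C1 forms, C1-C4 drops to a single bond, and no drawn bond breaks. As drawn, the step is an attack of a carbon radical on an alkene that bears an acceptor group. Let us look at the neighbours of the reacting carbons. In the substrate, C8 is the carbon drawn with an open valence. It carries one hydrogen, the oxygen that links it to the dimethylpyrimidine ring, and a quaternary carbon. That quaternary carbon holds two phenyl rings and a methylene group that runs on through oxygen to the tert-butyl carbonate. In the methyl acrylate, C1 is the methylene terminus, and C4 beside it bears one hydrogen and the ester group. In the product, C4 is the carbon drawn with an open valence. Three questions go on the board. How close do C8 and C1 come at the saddle point? How far has C1-C4 stretched there? And how large is the barrier, and what energy does the whole step carry?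

The computed structure shows C8-C1 at 2.27 Å at the transition state and C1-C4 at 1.36 Å at the saddle. Beside these we put C1-C4 at 1.33 Å at the path's start, then C1-C4 at 1.48 Å at the product end of the path and C8-C1 at 1.55 Å at the product end. We turn to the energy, and here gas-phase electronic energy is meant, counted from the complex of both partners. Both geometries and energies were computed with a neural network potential named OrbMol v2. For this step the computation gives an 8.0 kcal/mol barrier. And the step as a whole comes with a -18.0 kcal/mol reaction energy, from the first minimum to the last. A single arrangement and conformer of the partners was followed, and a lower one may exist. The potential approximates ωB97M-V in def2-TZVPD.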